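In `CC(=O)[CH2:6][C@H:9](c1ccccc1)[O:3][C:5](C)=[O:8]` the carbon C9 bears a phenyl group and an acetoxy group, joined through O3. Its neighbour C6 bears H6 and an acetyl group. In `CC(=O)[CH2:6][C@H:9](C(F)(F)F)[O:3][C:5](C)=[O:8]` all of this stays, with a trifluoromethyl group on C9 in place of the phenyl group. The one change sits directly on C9, an atom that loses its bond to O3.

The phenyl member reacts as drawn in `CC(=O)[CH2:6][C@H:9](c1ccccc1)[O:3][C:5](C)=[O:8]>>CC(=O)/[CH:6]=[CH:9]/c1ccccc1.C[C:5](=[O:3])[OH:8]`, and the trifluoromethyl member reacts in the same way. H6-O8 forms, while H6-C6 and C9-O3 break. C6-C9 rises to a double bond, O3-C5 rises to a double bond and C5-O8 drops to a single bond. In both members the reacting atoms form a ring of six atoms at the transition state.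

What should the group on C9 do to the barrier? The forecaster reasoned that the carbon-oxygen bond would break ahead of the hydrogen transfer. That should leave a share of positive charge on C9 at the transition state. The phenyl group was expected to stabilize this charge and to begin conjugating with the forming double bond. The forecaster judged that the fluorines of the trifluoromethyl group would make this charge costly. The forecaster expected the phenyl member to have the lower barrier and guessed a definite size for the gap.

Unless something else is named, an energy here is an electronic energy at ωB97M-V/def2-TZVP on geometries from B3LYP-D3(BJ)/def2-SVP in the gas phase and a barrier is counted from the reactant at its lowest located minimum. On the direction of the effect, the blind forecast that the phenyl member would have the lower barrier holds: the barrier in electronic energy above the reactant at its lowest located minimum at ωB97M-V/def2-TZVP//B3LYP-D3(BJ)/def2-SVP in the gas phase for the phenyl member, 40.4 kcal/mol, is lower than that for the trifluoromethyl member, 43.2 kcal/mol. The blind forecast of 8.0 kcal/mol for the gap by which the phenyl member would lie below the other, both barriers taken in electronic energy above the reactant at its lowest located minimum at ωB97M-V/def2-TZVP//B3LYP-D3(BJ)/def2-SVP in the gas phase, came out 5.2 kcal/mol too large.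

How far apart do the two members stand? From one member to the other, the barrier in electronic energy above the reactant at its lowest located minimum at ωB97M-V/def2-TZVP//B3LYP-D3(BJ)/def2-SVP in the gas phase of the trifluoromethyl member lies 2.8 kcal/mol above that of the phenyl member. A second pair of energies comes from the method of the geometries: the barrier in electronic energy above the reactant at its lowest located minimum at B3LYP-D3(BJ)/def2-SVP in the gas phase for the phenyl member, 35.4 kcal/mol, is lower than that for the trifluoromethyl member, 39.7 kcal/mol.

What has become of C9-O3, the bond at the carbon with the varied group? C9-O3 at the transition state of the trifluoromethyl member, 1.74 Å, is shorter than that bond at the transition state of the phenyl member, 1.93 Å. Bond orders are Wiberg bond orders in the IAO basis, at B3LYP-D3(BJ)/def2-SVP. On this scale, the share of its change in bond order that C9-O3 has made at the transition state of the phenyl member, 54%, is larger than that at the transition state of the trifluoromethyl member, 42%.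

The hydrogen on the neighbouring carbon comes next. How far has H6-C6 stretched? H6-C6 at the transition state of the trifluoromethyl member, 1.53 Å, is longer than that bond at the transition state of the phenyl member, 1.35 Å, and the share of its change in bond order that H6-C6 has made at the transition state of the trifluoromethyl member, 70%, is larger than that at the transition state of the phenyl member, 54%.

And where does H6 stand relative to O8, its new partner? H6-O8 at the transition state of the phenyl member, 1.26 Å, is longer than that bond at the transition state of the trifluoromethyl member, 1.12 Å, and the share of its change in bond order that H6-O8 has made at the transition state of the phenyl member, 48%, is smaller than that at the transition state of the trifluoromethyl member, 66%.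

Inside one transition state the bonds can also be set against one another. At the transition state of the trifluoromethyl member, C9-O3 is less advanced than H6-O8, and at the transition state of the trifluoromethyl member, C9-O3 is less advanced than H6-C6. The forecaster's guess that the carbon-oxygen bond would break ahead of the hydrogen transfer does not hold for this member. At the transition state of the trifluoromethyl member, H6-C6 and H6-O8 are about equally far along. Along the path as a whole, the transition state is central in both members.

Where does the step end? The phenyl member gives `CC(=O)/C=C/c1ccccc1` and the trifluoromethyl member gives `CC(=O)/C=C/C(F)(F)F`, each beside `CC(=O)O`. For these two pairs of molecules, the reaction energy in electronic energy between the separate, relaxed molecules of the two sides at ωB97M-V/def2-TZVP//B3LYP-D3(BJ)/def2-SVP in the gas phase for the trifluoromethyl member, 18.3 kcal/mol, is higher than that for the phenyl member, 13.7 kcal/mol.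

Does the H6-O8 distance at the transition state go along with the barrier in this pair?

In this pair the lower barrier in electronic energy above the reactant at its lowest located minimum at ωB97M-V/def2-TZVP//B3LYP-D3(BJ)/def2-SVP in the gas phase goes with the longer H6-O8 distance at the transition state.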